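Let us start with what sits on the board. Here is the azide `COC(=O)[N:3]=[N+:1]=[N-:2]`: the ester group is bonded to N3, N1 stands in the middle of the three nitrogens, and N2 is the bare terminal nitrogen. Next to it we draw the alkyne `CCOC[C:4]#[CH:5]`: C4 carries the methylene with the ethoxy group on it, and C5 carries a hydrogen. Each molecule has one dressed end and one bare end, so we can bring them together in two ways.

One way reads `COC(=O)[N:3]=[N+:1]=[N-:2].CCOC[C:4]#[CH:5]>>CCOC[c:4]1[n:3](C(=O)OC)[n:1][n:2][cH:5]1`. Here N3-C4 and N2-C5 form, the substituted carbon lands at the substituted nitrogen, and the product `CCOCc1cnnn1C(=O)OC` has the ester-bearing nitrogen right beside the ring carbon with the ether side chain. The other way reads `COC(=O)[N:3]=[N+:1]=[N-:2].CCOC[C:4]#[CH:5]>>CCOC[c:4]1[n:2][n:1][n:3](C(=O)OC)[cH:5]1`. Here N3-C5 and N2-C4 form, the substituted carbon lands at the terminal nitrogen, and the product `CCOC[c:4]1[cH:5][n:3](C(=O)OC)[n:1][n:2]1` has C5 standing between the ester-bearing nitrogen and the ring carbon with the side chain. In both products the ring holds N1, N2, N3, C4 and C5.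

What would one look for from the structures alone? The forecaster reasoned that the ester group on N3 would pull electron density out of the azide. The forecaster expected the largest lobe of the accepting orbital to sit on N2. The forecaster thought, probably mistakenly, that the donating orbital of the alkyne would lean toward C4; in such an alkyne it usually leans toward the terminal carbon, C5. The forecaster argued that N2 should bond to C4. It also expected that C4 beside N3 would force the two substituents into adjacent ring positions, while C4 at N2 would set them apart. The forecaster thought that both arguments would point the same way. The forecaster expected that the substituted carbon at terminal nitrogen path would have the lower barrier.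

What follows is electronic energy at ωB97M-V/def2-TZVP on geometries from B3LYP-D3(BJ)/def2-SVP in the gas phase, with each barrier counted from the separated molecules, wherever nothing else is named. On the barriers of the two paths, the blind forecast that the substituted carbon at terminal nitrogen path would have the lower barrier does not hold: the barrier in electronic energy above the separated molecules at ωB97M-V/def2-TZVP//B3LYP-D3(BJ)/def2-SVP in the gas phase on the substituted carbon at terminal nitrogen path, 20.5 kcal/mol, and that on the substituted carbon at substituted nitrogen path, 20.9 kcal/mol, are about the same.

Now we go to the transition states. The charges are IAO charges and the bond orders are of Wiberg's kind, in the IAO basis, at B3LYP-D3(BJ)/def2-SVP. On the substituted carbon at substituted nitrogen path the reacting atoms form a ring of five atoms at the transition state, and there N2-C5 at the transition state of the substituted carbon at substituted nitrogen path, 2.12 Å, is shorter than N3-C4, 2.25 Å. The optimised structure of the other path has N3-C5 at 2.20 Å and N2-C4 at 2.17 Å at the transition state of the substituted carbon at terminal nitrogen path. Reading the two forming bonds of that path for progress, at the transition state of the substituted carbon at terminal nitrogen path, N2-C4 and N3-C5 are about equally far along. As for the place of the saddle point on each path, the transition state is early in both paths.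

We can now set the two heights side by side. The barrier in electronic energy above the separated molecules at ωB97M-V/def2-TZVP//B3LYP-D3(BJ)/def2-SVP in the gas phase of the substituted carbon at substituted nitrogen path and that of the substituted carbon at terminal nitrogen path lie 0.4 kcal/mol apart, which counts as about the same. For a verdict between them, the substituted carbon at terminal nitrogen path and the substituted carbon at substituted nitrogen path lie too close to name a winner.

Where do the two saddle points differ? We look at the charges. On the azide side, the two paths are about the same in the charge on N3 and the charge on N2, all at the transition state. The alkyne carbons are where we spend our attention. With C4 meeting N3 we read C4 with a charge of 0.02 e at the transition state of the substituted carbon at substituted nitrogen path and C5 with a charge of -0.23 e. The other path has C4 with a charge of -0.06 e at the transition state of the substituted carbon at terminal nitrogen path and C5 with a charge of -0.17 e. We write the two sets under each other on the board and leave them there.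

Now for the two products, where the reaction energy in electronic energy between the separate, relaxed molecules of the two sides at ωB97M-V/def2-TZVP//B3LYP-D3(BJ)/def2-SVP in the gas phase on the substituted carbon at terminal nitrogen path, -68.7 kcal/mol, is lower than that on the substituted carbon at substituted nitrogen path, -66.2 kcal/mol. We finish on the level behind the geometries, where the barrier in electronic energy above the separated molecules at B3LYP-D3(BJ)/def2-SVP in the gas phase on the substituted carbon at terminal nitrogen path, 13.5 kcal/mol, and that on the substituted carbon at substituted nitrogen path, 13.5 kcal/mol, are about the same.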